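`F[C:7]F.C[C:3]1=[CH:8]C1`

We have two bonds to make, C7-C3 and C7-C8, both of them to the same carbon. C3-C8 drops to a single bond, and no bond breaks as drawn. Let us put the step on the board from left to right: `F[C:7]F.C[C:3]1=[CH:8]C1>>C[C@@:3]12C[C@@H:8]1[C:7]2(F)F`. As drawn, from left to right, this step is an addition of a singlet carbene to an alkene (cyclopropanation).

On the left stands `F[C:7]F`, where C7 carries two fluorine atoms and has no other neighbour. The second molecule, `C[C:3]1=[CH:8]C1`, is a three-membered ring that carries a methyl group. C3 bears that methyl group, C8 bears one hydrogen, and the double bond joins the two. The third ring atom is a methylene carbon bonded to both of them. On the right stands `C[C@@:3]12C[C@@H:8]1[C:7]2(F)F`, which holds two three-membered rings that share one edge. That shared edge is C3-C8. One ring closes through C7, which keeps both fluorine atoms, and the other is the ring we started with, with its methylene carbon. The methyl group is still on C3 and the hydrogen is still on C8. So C7 has to bind to two carbons that differ in what they carry.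

The drawing tells us which atoms are joined at each end of the path. For what lies between we turn to the calculation, and we fix our conventions first. Unless the sentence names something else, read every energy as electronic energy at B3LYP-D3(BJ)/def2-SVP in the gas phase and every barrier as measured from the complex of the two partners. Bond orders are Wiberg bond orders in the IAO basis and charges are IAO charges.

We now follow the path from the reactant end. Where does the transition state lie? The transition state lies at 26% of the stretch of the path in which the bonds change. How far have the two forming bonds come at that saddle point? The two forming bonds have made 28% of their change in bond order at the transition state, on average: by that measure (under 40% early, over 60% late) it is early; where it lies on the way, in per cent of the stretch, is another measure. We put C7, C3 and C8 on the board, and at 25% of the stretch of the path in which the bonds change, the electronic energy at B3LYP-D3(BJ)/def2-SVP in the gas phase is 3.2 kcal/mol above the complex of the two partners, with C7-C3 at 2.61 Å (bond order 0.24), C7-C8 at 2.09 Å (0.34).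

How high is the climb? The calculation gives a barrier that comes to 3.2 kcal/mol above the complex of the two partners, in electronic energy at B3LYP-D3(BJ)/def2-SVP in the gas phase. Beside it stands a barrier that comes to 7.3 kcal/mol above the complex of the two partners, in electronic energy at ωB97M-V/def2-TZVP//B3LYP-D3(BJ)/def2-SVP in the gas phase. The path runs in two stages through a single transition state, with no minimum between them.

Next on the board are the same three atoms, C7, C3 and C8, and at 97% of the stretch of the path in which the bonds change, the electronic energy at B3LYP-D3(BJ)/def2-SVP in the gas phase is 35.2 kcal/mol below the complex of the two partners, with C7-C3 at 1.70 Å (bond order 0.81), C7-C8 at 1.44 Å (1.04). The point at 97% of that stretch is not the path's end: its energy stands 32.8 kcal/mol above the minimum at the product end of the path. The whole path comes to a reaction energy of -68.0 kcal/mol between the minima at the two ends of the path, in electronic energy at B3LYP-D3(BJ)/def2-SVP in the gas phase.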